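What is the barrier of the step `COC(=O)[CH:2]=[N+:4]=[N-:9].C[C:5]#[C:6]C>>COC(=O)[C@@H:2]1[N:4]=[N:9][C:6](C)=[C:5]1C`, and how does its value depend on the way it is quoted?

Two bonds form, C2-C5 and N9-C6. C2-N4 drops to a single bond, and C5-C6 goes from a triple bond in the alkyne to a double bond in the product. C2 keeps its hydrogen and the ester group, C5 and C6 keep their methyl groups, and the product is a ring of the five atoms C2, N4, N9, C6 and C5.

As drawn, from left to right, this step is a 1,3-dipolar cycloaddition of a diazo compound to an alkyne.

How high does the path climb between these two ends, and how many numbers can stand for that height? Throughout, energies are given in electronic energy at ωB97M-V/def2-TZVP//B3LYP-D3(BJ)/def2-SVP in the gas phase and a barrier is counted from the separated molecules, unless something else is named. The starting figure is a barrier of 22.0 kcal/mol above the separated molecules, in electronic energy at ωB97M-V/def2-TZVP//B3LYP-D3(BJ)/def2-SVP in the gas phase.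

Zero-point energy is the energy of vibration that a molecule retains in its lowest vibrational state. The next figure is a barrier of 23.2 kcal/mol above the separated molecules, in electronic energy with zero-point energy at ωB97M-V/def2-TZVP//B3LYP-D3(BJ)/def2-SVP in the gas phase. Enthalpy comes next, with a barrier of 22.5 kcal/mol above the separated molecules, in enthalpy at ωB97M-V/def2-TZVP//B3LYP-D3(BJ)/def2-SVP in the gas phase. Free energy then gives a barrier of 35.2 kcal/mol above the separated molecules, in free energy (harmonic, 1 atm) at ωB97M-V/def2-TZVP//B3LYP-D3(BJ)/def2-SVP in the gas phase. The treatment of low modes gives another value, a barrier of 35.3 kcal/mol above the separated molecules, in free energy (low modes after Grimme, 1 atm) at ωB97M-V/def2-TZVP//B3LYP-D3(BJ)/def2-SVP in the gas phase. The standard state is the remaining choice. It gives a barrier of 33.3 kcal/mol above the separated molecules, in free energy (harmonic, 1 M) at ωB97M-V/def2-TZVP//B3LYP-D3(BJ)/def2-SVP in the gas phase for the harmonic treatment and a barrier of 33.4 kcal/mol above the separated molecules, in free energy (low modes after Grimme, 1 M) at ωB97M-V/def2-TZVP//B3LYP-D3(BJ)/def2-SVP in the gas phase for the other.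

What becomes of the barrier when the geometries stay and the level of the energy calculation is exchanged? Side by side, with the saddle point and the minima on both sides kept as optimised at B3LYP-D3(BJ)/def2-SVP, the barrier in electronic energy above the separated molecules in the gas phase comes to 17.7 kcal/mol at B3LYP-D3(BJ)/def2-SVP, 21.9 kcal/mol at M06-2X/6-311+G(d,p), 19.8 kcal/mol at PBE0-D3(BJ)/def2-TZVP, 24.7 kcal/mol at ωB97X-D/def2-TZVP and 22.0 kcal/mol at ωB97M-V/def2-TZVP. Three of these levels also have a shift of their own against the level of the geometries. In turn, in electronic energy in the gas phase, the change from B3LYP-D3(BJ)/def2-SVP to M06-2X/6-311+G(d,p)//B3LYP-D3(BJ)/def2-SVP raises the barrier, counted from the separated molecules, by 4.2 kcal/mol. Likewise, in electronic energy in the gas phase, the change from B3LYP-D3(BJ)/def2-SVP to PBE0-D3(BJ)/def2-TZVP//B3LYP-D3(BJ)/def2-SVP raises the barrier, counted from the separated molecules, by 2.1 kcal/mol. Finally, in electronic energy in the gas phase, the change from B3LYP-D3(BJ)/def2-SVP to ωB97X-D/def2-TZVP//B3LYP-D3(BJ)/def2-SVP raises the barrier, counted from the separated molecules, by 7.0 kcal/mol.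

What does a continuum medium do to the barrier at the level of the geometries? With one solvent, at B3LYP-D3(BJ)/def2-SVP, in electronic energy, a conductor-like polarizable continuum model of acetonitrile in place of the gas phase raises the barrier, counted from the separated molecules, by 2.4 kcal/mol, and at B3LYP-D3(BJ)/def2-SVP, in electronic energy, the SMD (solvation model based on density) continuum model of acetonitrile in place of the gas phase raises the barrier, counted from the separated molecules, by 2.1 kcal/mol. With the other solvent, at B3LYP-D3(BJ)/def2-SVP, in electronic energy, a conductor-like polarizable continuum model of toluene in place of the gas phase raises the barrier, counted from the separated molecules, by 1.3 kcal/mol, and at B3LYP-D3(BJ)/def2-SVP, in electronic energy, the SMD (solvation model based on density) continuum model of toluene in place of the gas phase raises the barrier, counted from the separated molecules, by 1.4 kcal/mol.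

Where does the step lead? The step has a reaction energy that comes to -36.6 kcal/mol between the minima at the two ends of the path, in electronic energy at B3LYP-D3(BJ)/def2-SVP in the gas phase. The path shows a reaction energy that comes to -42.1 kcal/mol between the minima at the two ends of the path, in electronic energy at ωB97M-V/def2-TZVP//B3LYP-D3(BJ)/def2-SVP in the gas phase.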